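Let us start with what the drawing tells us. In `CC(C)[C:1]([CH2:6][O:3][CH:4]=[CH2:7])=[CH2:5]` the isopropyl group sits on C1, and C1 also carries the terminal methylene C5 through a double bond and the methylene C6 through a single bond. C6 is bonded to the oxygen O3, O3 to C4, and C4 is doubly bonded to the terminal methylene C7. We have an allyl arm and a vinyl arm, joined through the oxygen.

Now we look across at `CC(C)[C:1](=[CH2:6])[CH2:5][CH2:7][CH:4]=[O:3]`. C7-C5 forms, and that is the one new bond. O3-C6 breaks. Around them the double bonds change places: C4-O3 rises to a double bond, which gives the aldehyde, and C6-C1 rises to a double bond, while C7-C4 drops to a single bond and C1-C5 drops to a single bond. The isopropyl group stays on C1 throughout and touches neither end of the new bond.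

If we count the atoms involved, C1, C5, C7, C4, O3 and C6, we see them close up at the saddle point: there the reacting atoms form a ring of six atoms, and the optimised saddle point has this ring as a chair. That geometry, and those of the minima on both sides, were found at B3LYP-D3(BJ)/def2-SVP in the gas phase; every other level we bring in is a single point on those geometries.

What is open, then? How high is the barrier at the level of the geometries, and what number does each of the other levels put in its place? How does the reaction energy come out with each of them? And by how much does each level differ from the starting one?

Before any energy goes on the board, the convention: barriers are counted from the reactant at its lowest located minimum; unless something else is named they are given in electronic energy, in the gas phase, at B3LYP-D3(BJ)/def2-SVP.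

For the barriers, on the geometries optimised at B3LYP-D3(BJ)/def2-SVP, the saddle point's and those of the minima on both sides, the barrier in electronic energy above the reactant at its lowest located minimum in the gas phase comes to 28.6 kcal/mol at B3LYP-D3(BJ)/def2-SVP, 31.8 kcal/mol at B3LYP/def2-SVP, 34.4 kcal/mol at M06-2X/6-31G(d) and 35.3 kcal/mol at M06-2X/def2-TZVP.

Next the energy of the whole step. With the geometries' own level we obtain a reaction energy of -15.8 kcal/mol in electronic energy between the separate, relaxed molecules of the two sides at B3LYP-D3(BJ)/def2-SVP in the gas phase. The calculation then gives a reaction energy of -15.0 kcal/mol in electronic energy between the separate, relaxed molecules of the two sides at B3LYP/def2-SVP//B3LYP-D3(BJ)/def2-SVP in the gas phase. After that we write a reaction energy of -15.2 kcal/mol in electronic energy between the separate, relaxed molecules of the two sides at M06-2X/6-31G(d)//B3LYP-D3(BJ)/def2-SVP in the gas phase. The remaining entry is a reaction energy of -13.7 kcal/mol in electronic energy between the separate, relaxed molecules of the two sides at M06-2X/def2-TZVP//B3LYP-D3(BJ)/def2-SVP in the gas phase.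

Now the differences in the barrier, in the same order of levels. To begin, in electronic energy in the gas phase, the change from B3LYP-D3(BJ)/def2-SVP to B3LYP/def2-SVP//B3LYP-D3(BJ)/def2-SVP raises the barrier, counted from the reactant at its lowest located minimum, by 3.1 kcal/mol. Then, in electronic energy in the gas phase, the change from B3LYP-D3(BJ)/def2-SVP to M06-2X/6-31G(d)//B3LYP-D3(BJ)/def2-SVP raises the barrier, counted from the reactant at its lowest located minimum, by 5.8 kcal/mol. Finally, in electronic energy in the gas phase, the change from B3LYP-D3(BJ)/def2-SVP to M06-2X/def2-TZVP//B3LYP-D3(BJ)/def2-SVP raises the barrier, counted from the reactant at its lowest located minimum, by 6.7 kcal/mol.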